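As drawn, the difluoromethyl member is `F[C:5]([CH:8]=[CH2:7])=[CH2:4].FC(F)[CH:9]=[O:6]>>FC(F)[C@@H:9]1[CH2:7][CH:8]=[C:5](F)[CH2:4][O:6]1`. The diene `[CH2:7]=[CH:8][C:5](=[CH2:4])F` carries a fluorine on C5, next to the methylene end C4, while its other methylene end, C7, stands next to C8, which bears hydrogen. The aldehyde `[O:6]=[CH:9]C(F)F` carries a difluoromethyl group on its carbonyl carbon C9. Two bonds form, C7-C9 and C4-O6, and the product holds a ring of six atoms. C9-O6 drops to a single bond, C7-C8 and C5-C4 drop to single bonds, and C8-C5 rises to a double bond. The second member has the aldehyde `N#Cc1cccc([CH:9]=[O:6])c1`, with a 3-cyanophenyl group in that place. The varied group stands directly on C9, an atom that gains a bond, and the diene is identical in both reactions.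

The forecaster reasoned that the two fluorines would pull strongly on the carbonyl and make C9 a willing acceptor. The forecaster assumed that this aldehyde would have no conjugation to give up. The cyano group in the meta position was thought to act only inductively through the ring. The forecaster expected the aryl ring to stabilize its aldehyde by conjugation with the carbonyl. Part of that conjugation should be lost as C9 rehybridizes, and that loss should raise the barrier. The forecaster concluded that the difluoromethyl member would have the lower barrier, and it also guessed the size of the gap.

Energies are given in electronic energy at ωB97M-V/def2-TZVP//B3LYP-D3(BJ)/def2-SVP in the gas phase and a barrier is counted from the separated molecules, unless something else is named. On the ordering of the two barriers: the blind forecast that the difluoromethyl member would have the lower barrier holds: the barrier in electronic energy above the separated molecules at ωB97M-V/def2-TZVP//B3LYP-D3(BJ)/def2-SVP in the gas phase for the difluoromethyl member, 23.2 kcal/mol, is lower than that for the 3-cyanophenyl member, 28.0 kcal/mol. The blind forecast of 4.0 kcal/mol for the gap by which the difluoromethyl member would lie below the other, both barriers taken in electronic energy above the separated molecules at ωB97M-V/def2-TZVP//B3LYP-D3(BJ)/def2-SVP in the gas phase, came out 0.8 kcal/mol too small, which counts as a hit. In the calculation, the barrier in electronic energy above the separated molecules at ωB97M-V/def2-TZVP//B3LYP-D3(BJ)/def2-SVP in the gas phase of the difluoromethyl member lies 4.8 kcal/mol below that of the 3-cyanophenyl member.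

Now to the transition states, where by bond order is meant the Wiberg bond order in the IAO basis, by charge the IAO charge, at B3LYP-D3(BJ)/def2-SVP. C7-C9 is the new bond at the carbon that carries the varied group, and the two members are about the same in the share of its change in bond order that C7-C9 has made, the charge on C7, the charge on C9 and the charge on O6, all at the transition state. The other new bond is C4-O6, at the carbonyl oxygen. Here the share of its change in bond order that C4-O6 has made at the transition state of the difluoromethyl member, 33%, is smaller than that at the transition state of the 3-cyanophenyl member, 42%. At the transition state of the difluoromethyl member, C7-C9 is further along than C4-O6. The atom C4 carries a charge of -0.18 e on C4 at the transition state of the difluoromethyl member, beside a charge of -0.16 e on C4 at the transition state of the 3-cyanophenyl member. Along the path, the transition state is central in both members. Turning to the products, the reaction energy in electronic energy between the separate, relaxed molecules of the two sides at ωB97M-V/def2-TZVP//B3LYP-D3(BJ)/def2-SVP in the gas phase for the 3-cyanophenyl member, -24.0 kcal/mol, is higher than that for the difluoromethyl member, -32.2 kcal/mol. Finally, the barrier in electronic energy above the separated molecules at B3LYP-D3(BJ)/def2-SVP in the gas phase for the difluoromethyl member, 17.2 kcal/mol, is lower than that for the 3-cyanophenyl member, 22.5 kcal/mol.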